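`COC(=O)[CH:3]=[N+:7]=[N-:6].c1coc(C[C:2]#[CH:8])n1`

C3-C8 and N6-C2 are the two bonds that have to be made in `COC(=O)[CH:3]=[N+:7]=[N-:6].c1coc(C[C:2]#[CH:8])n1>>COC(=O)[C@H:3]1[N:7]=[N:6][C:2](Cc2ncco2)=[CH:8]1`, and no pair of atoms bonded on the left stands unbonded on the right. As drawn, from left to right, this step is a 1,3-dipolar cycloaddition of a diazo compound to an alkyne.

The diazo compound is methyl diazoacetate, `COC(=O)[CH:3]=[N+:7]=[N-:6]`. Its carbon C3 carries one hydrogen and the methyl ester group and is doubly bonded to N7, which bears the formal positive charge. N7 is bonded in turn to the terminal nitrogen N6, which bears the formal negative charge. The alkyne, `[CH:8]#[C:2]Cc1ncco1`, has a terminal carbon C8 with one hydrogen, triply bonded to C2. C2 bears a methylene group, and this methylene links it to an oxazole ring, at the ring carbon that stands between the ring oxygen and the ring nitrogen.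

The product, `COC(=O)[C@@H:3]1[CH:8]=[C:2](Cc2ncco2)[N:6]=[N:7]1`, is a single molecule with a five-membered ring of C3, N7, N6, C2 and C8, and it has no formal charges. C3-C8 joins the carbon with the ester group to the alkyne carbon with the hydrogen, and N6-C2 joins the terminal nitrogen to the alkyne carbon with the methylene group. C3-N7 drops to a single bond. C8-C2, a triple bond in the alkyne, is a double bond in the product. C3 now has four different neighbours, namely hydrogen, the ester carbon, N7 and C8, and the product is drawn with one configuration at this centre.

Both levels are run on one set of geometries, from B3LYP-D3(BJ)/def2-SVP; each reaction energy is taken between the separate, relaxed molecules of the two sides; electronic energies in the gas phase are used throughout. The reaction energy of this step is -48.2 kcal/mol at B3LYP-D3(BJ)/def2-SVP, -50.2 kcal/mol at ωB97M-V/def2-TZVP; that is a shift of -2.0 kcal/mol. Within the class, over 479 counted steps, the shift has a median of -2.4 kcal/mol, eight of ten from -4.2 kcal/mol to -0.6 kcal/mol; this step, one of those counted, lies inside that span. As to a further step of the class, the reaction energy at ωB97M-V/def2-TZVP is estimated as the one at B3LYP-D3(BJ)/def2-SVP less 2.4 kcal/mol, usually to within 1.8 kcal/mol, as far as that span reaches from the median; the margin tells how well the one level can stand in for the other in this class, not how accurate either is. Applied to this step, the rule turns -48.2 kcal/mol into -50.6 kcal/mol (less 2.4 kcal/mol), where ωB97M-V/def2-TZVP gives -50.2 kcal/mol; the difference, 0.4 kcal/mol, is inside the margin.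

How often such an estimate holds was counted on some computed cases of the class; for further cases it may hold less often.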